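The reasoning starts from one drawing, `CO/[CH:2]=[CH:4]/[CH:7]=[CH2:3].CC[C:8]#[C:6]C(=O)C(F)(F)F>>CC[C:8]1=[C:6](C(=O)C(F)(F)F)[CH2:3][CH:7]=[CH:4][C@H:2]1OC`. The forecaster thought of the methoxy group on C2 straight away: it would push electron density along the chain of four carbons and make the far end, C3, the most nucleophilic carbon. It reasoned that the trifluoroacetyl group on C6 would make the remote alkyne carbon C8 the most electrophilic site. It reasoned that C6 itself, next to the carbonyl, would be the weaker site. The best electronic match would therefore join C3 to C8, and the drawn path would miss that match by joining C3 to C6 and C2 to C8.

The forecaster expected this mismatch to leave the two new bonds unequal. It expected C3-C6 to be the more advanced bond, since C3 would be the strongest nucleophilic end. The forecaster expected C2-C8 to lag because the match at that end would be weaker and the methoxy and ethyl groups would meet there. It reasoned that an alkyne with a trifluoroacetyl group should react readily with a methoxy diene, but that the lost match and the turn of the diene into its reactive shape should cost energy. The forecaster judged that one advanced bond and one long bond meant a central transition state.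

Now to the calculation. The step drawn here, read from left to right, is a Diels-Alder reaction with an alkyne as the dienophile. Turning an acyl group about its bond to the alkyne carbon can give more than one saddle point, and only one of them is given here, so its barrier is not shown to be the lowest; a check of eight reactions of amide, aldehyde, trifluoromethyl ketone and diester alkynes (b3lyp-d3bj with def2-svp, up to five starts each) found two to four, the two lowest about the same in height on six, close on two. Partner A is `[CH2:3]=[CH:7]/[CH:4]=[CH:2]/OC`, which bears C2, C3, C4 and C7, and partner B is `CC[C:8]#[C:6]C(=O)C(F)(F)F`, which bears C6 and C8. Partner A brings four carbons to the new ring of six and partner B brings two. The ethyl group, the methoxy group and the trifluoroacetyl group all stay outside that ring.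

Before any bond is looked at, the orbitals of the two molecules can be set side by side. The calculation places the HOMO of partner A at -5.8 eV at B3LYP-D3(BJ)/def2-SVP and the LUMO of partner A at -0.5 eV at B3LYP-D3(BJ)/def2-SVP. Next come the HOMO of partner B at -8.0 eV at B3LYP-D3(BJ)/def2-SVP and the LUMO of partner B at -2.4 eV at B3LYP-D3(BJ)/def2-SVP. The gap from the HOMO of partner A to the LUMO of partner B at B3LYP-D3(BJ)/def2-SVP, 3.3 eV, is smaller than the gap from the HOMO of partner B to the LUMO of partner A at B3LYP-D3(BJ)/def2-SVP, 7.5 eV.

Now the saddle point itself. The optimised structure has a single imaginary frequency of 389i cm-1. Of the stretching of the two forming bonds in the imaginary mode, C3-C6 makes up 50%. Take the bond at the end of the chain that carries no substituent: here stands C3-C6 at 2.29 Å at the transition state. The forecast of 2.15 Å for C3-C6 came out 0.14 Å too short, which counts as a hit. Between the carbon with the methoxy group and the carbon with the ethyl group, the structure has C2-C8 at 2.20 Å. As for this other forming bond, the forecast of 2.45 Å for C2-C8 came out 0.25 Å too long. The product carries C3-C6 at 1.52 Å at the product end of the path and C2-C8 at 1.52 Å.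

Distances tell one part of the story, and bond orders tell how far the change has gone. As drawn, C7-C4 rises to a double bond, while C3-C7 and C4-C2 each drop to a single bond and C6-C8 drops from a triple to a double bond. The charges are IAO charges and the bond orders are of Wiberg's kind, in the IAO basis, at B3LYP-D3(BJ)/def2-SVP. The forming bonds stand at a C3-C6 bond order of 0.27 at the transition state and a C2-C8 bond order of 0.33. The forecast that C3-C6 would be the more advanced bond does not hold: here C2-C8 is slightly shorter and has the higher bond order. The alkyne carbons keep a C6-C8 bond order of 2.33. Along the chain the computed values are a C3-C7 bond order of 1.53, a C4-C2 bond order of 1.40 and a C7-C4 bond order of 1.37. Charge has moved between the molecules as well: partner A has given up 0.18 e of charge at the transition state, and partner B has taken up 0.18 e of charge at the transition state. The two forming bonds have made 30% of their change in bond order on average at the transition state. The blind forecast that the transition state would be central does not hold: this is an early transition state.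

That leaves the energy. Unless something else is named, an energy here is an electronic energy at ωB97M-V/def2-TZVP on geometries from B3LYP-D3(BJ)/def2-SVP in the gas phase and a barrier is counted from the separated molecules. The step as a whole comes with a -56.8 kcal/mol reaction energy between the separate, relaxed molecules of the two sides, in electronic energy at ωB97M-V/def2-TZVP//B3LYP-D3(BJ)/def2-SVP in the gas phase. The cost of reaching the saddle point splits into the bending of each partner and the attraction between the two. The 17.0 kcal/mol of electronic energy to distort partner A, the 15.6 kcal/mol of electronic energy to distort partner B and the electronic interaction energy of -20.5 kcal/mol between them add up to the barrier of 12.1 kcal/mol in electronic energy above the separated molecules at B3LYP-D3(BJ)/def2-SVP in the gas phase. The electronic distortion energy of partner B at B3LYP-D3(BJ)/def2-SVP in the gas phase, 15.6 kcal/mol, is smaller than that of partner A, 17.0 kcal/mol. The climb itself comes out as a barrier of 18.8 kcal/mol above the separated molecules, in electronic energy at ωB97M-V/def2-TZVP//B3LYP-D3(BJ)/def2-SVP in the gas phase. The blind forecast of 18.0 kcal/mol for the barrier in electronic energy above the separated molecules at ωB97M-V/def2-TZVP//B3LYP-D3(BJ)/def2-SVP in the gas phase came out 0.8 kcal/mol too low, which counts as a hit.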